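Which bonds change in the step `FC(F)(F)c1ccc([N:3]=[N+:8]=[N-:4])cc1.C/[CH:5]=[CH:2]/[N+](=O)[O-]>>C[C@H:5]1[N:3](c2ccc(C(F)(F)F)cc2)[N:8]=[N:4][C@@H:2]1[N+](=O)[O-]`, and what sits at the reacting atoms on each side? As drawn, from left to right, this step is a 1,3-dipolar cycloaddition of an azide to an alkene. The bonds to be made are N3-C5 and N4-C2; no bond has to be broken outright, and C5-C2 and N3-N8 each drop to a single bond. The left-hand side holds two molecules. The azide `[N-:4]=[N+:8]=[N:3]c1ccc(C(F)(F)F)cc1` is an aryl azide: a chain of three nitrogens, N3, N8 and N4, runs out from a benzene ring, with N3 attached to the ring and N4 at the free end. N8, the central atom, carries the formal positive charge and N4 the formal negative charge. A trifluoromethyl group stands para to the azide on that ring. The alkene `C/[CH:5]=[CH:2]/[N+](=O)[O-]` is a nitroalkene with three carbons in its chain: C5 bears a methyl group and one hydrogen, C2 bears a nitro group and one hydrogen, and the methyl and nitro groups stand trans across C5-C2. The right-hand side holds one molecule, `C[C@@H:5]1[C@@H:2]([N+](=O)[O-])[N:4]=[N:8][N:3]1c1ccc(C(F)(F)F)cc1`. Its five-membered ring runs through C5, N3, N8, N4 and C2 and closes through the two new bonds. N8 and N4 carry no formal charge in the ring. C5 and C2 are stereocentres in the product, with the configuration of each specified in the drawing. The comparison is of electronic energies in the gas phase; the geometries come from B3LYP-D3(BJ)/def2-SVP and stay the same at both levels; by reaction energy is meant the difference between the separate, relaxed molecules of the two sides. This step's reaction energy reads -16.8 kcal/mol at B3LYP/def2-SVP and -24.6 kcal/mol at B3LYP-D3(BJ)/def2-SVP: the reaction energy shifts by -7.8 kcal/mol. Within the class, over 636 counted steps, the shift has a median of -7.5 kcal/mol, eight of ten from -9.2 kcal/mol to -6.0 kcal/mol; among those counted, this step lies inside that span. For a further step of this class, the reaction energy at B3LYP-D3(BJ)/def2-SVP is estimated as the one at B3LYP/def2-SVP less 7.5 kcal/mol, usually to within 1.7 kcal/mol, as far as that span reaches from the median; what the margin covers is the shift's spread among the counted steps, not the error of either level. This step by the rule: -16.8 kcal/mol less 7.5 kcal/mol comes to -24.3 kcal/mol, against -24.6 kcal/mol at B3LYP-D3(BJ)/def2-SVP; the two values lie 0.3 kcal/mol apart, inside the margin.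

How often such an estimate holds was counted on some computed cases of the class; for further cases it may hold less often.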